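Look at this step with me, and keep your eye on the ring: `COC(=O)[C:8]1=[C:1](c2ccc(C(C)=O)cc2)[O:9][C:6](=[O:3])[C:4]1=[O:10]>>COC(=O)[C:8]([C:1](c1ccc(C(C)=O)cc1)=[O:9])=[C:4]=[O:10].[C-:6]#[O+:3]`. The forecaster thought that C6 would leave as carbon monoxide and that the rest of the ring would unfold into a ketene. As drawn, from left to right, this step is a loss of carbon monoxide from a furan-2,3-dione to an alpha-oxoketene.

Before any numbers, read the drawing as you would on a blackboard. The ring of the reactant has five members. Walk round it and you meet C8 with the methyl ester group, C1 with the aryl group and its acetyl substituent, then O9, then C6 with its carbonyl oxygen O3, and finally C4 with its carbonyl oxygen O10. What has to go? O9-C6 and C6-C4 break, and both of them lead to C6. The drawing also tells you that C6-O3 rises to a triple bond, and what happens to the skeleton left behind: O9-C1 rises to a double bond, C8-C1 drops to a single bond, and C4-C8 rises to a double bond.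

Now take the forecaster's seat, with only these structures to go on. Which of the two breaking bonds should stretch the more? The forecaster reasoned that O9-C6 would be the weaker partner and would be clearly more stretched than C6-C4, which should still be partly bonded. It pictured both bonds beyond normal single-bond lengths, with neither yet severed. The forecaster judged that such a structure would be a central transition state. And what should all this cost? The forecaster argued that pushing a stable diatomic out of this dione ring should be accessible but should not be easy. It reasoned that breaking two bonds would set the cost, and that the ester and aryl ketone groups would pull it down by stabilizing the ketene.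

Let us turn to the calculation and begin with the energy. For the terms of what comes next, what follows is enthalpy at ωB97M-V/def2-TZVP on geometries from B3LYP-D3(BJ)/def2-SVP in the gas phase wherever nothing else is named, with each barrier counted from the reactant at its lowest located minimum. How high is the climb? Keeping the structures of the saddle point and of the minima on both sides as B3LYP-D3(BJ)/def2-SVP gave them, the barrier in enthalpy above the reactant at its lowest located minimum in the gas phase is 28.2 kcal/mol at B3LYP-D3(BJ)/def2-SVP, 27.3 kcal/mol at B3LYP/6-31G(d), 25.1 kcal/mol at M06-2X/6-311+G(d,p), 32.2 kcal/mol at ωB97X-D/def2-SVP and 25.2 kcal/mol at ωB97M-V/def2-TZVP. The blind forecast of 28.0 kcal/mol for the barrier in enthalpy above the reactant at its lowest located minimum at ωB97M-V/def2-TZVP//B3LYP-D3(BJ)/def2-SVP in the gas phase came out 2.8 kcal/mol too high. And where does the step end up? The two sides are separated by a reaction energy of 8.8 kcal/mol in enthalpy between the separate, relaxed molecules of the two sides at ωB97M-V/def2-TZVP//B3LYP-D3(BJ)/def2-SVP in the gas phase.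

Now go to the saddle point itself, which has a single imaginary frequency of 254i cm-1. The path runs in one stage. Of the stretching of the two breaking bonds in the imaginary mode, C6-C4 makes up 64%.

What lengths come out? For the carbon-oxygen bond of the ring, you start with O9-C6 at 1.39 Å at the reactant end of the path, and the stretch carries it to O9-C6 at 2.07 Å at the transition state. The forecast of 1.98 Å for O9-C6 came out 0.09 Å too short, which counts as a hit. The carbon-carbon bond of the ring runs from C6-C4 at 1.55 Å at the reactant end of the path to C6-C4 at 2.08 Å at the transition state. The forecast of 1.75 Å for C6-C4 came out 0.33 Å too short.

Lengths are one measure, and electrons give you another. For this second measure, charges are IAO charges and bond orders are Wiberg bond orders in the IAO basis, at B3LYP-D3(BJ)/def2-SVP. What has the departing fragment got at the saddle point? You see a bond order of 2.40 for C6-O3 at the transition state. In the skeleton left behind, the calculation has a bond order of 1.61 for O9-C1, a bond order of 1.37 for C4-C8 and a bond order of 1.13 for C8-C1. The leaving carbon carries 0.47 e on C6 at the reactant end of the path, and then 0.27 e on C6 at the transition state.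

So where on the path does this structure stand? Look at the two breaking bonds once more. The bond order of O9-C6 at the transition state, 0.24, is smaller than that of C6-C4, 0.36. O9-C6 has covered 76% of the way to its product bond order at the transition state, and C6-C4 has covered 59% of the way to its product bond order. The two breaking bonds have made 68% of their change in bond order on average. The blind forecast that the transition state would be central does not hold: this is a late transition state.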